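`C[C:8]1=[C:3]([N+](=O)[O-])[CH2:9][S:2](=O)(=O)[CH2:4]1`

Two bonds have to break here, C9-S2 and C4-S2, and that takes the sulfur out of the ring as `O=S=O`. Look at what stays behind. C9-C3 rises to a double bond, C8-C4 rises to a double bond, and C3-C8 drops to a single bond. Starting from `C[C:8]1=[C:3]([N+](=O)[O-])[CH2:9][S:2](=O)(=O)[CH2:4]1`, a five-membered ring of four carbons and one sulfur, you end with the open-chain diene `[CH2:4]=[C:8](C)[C:3](=[CH2:9])[N+](=O)[O-]`. Both oxygens stay on the sulfur. The nitro group stays on C3 and the methyl group stays on C8, and no bond to either group stands among those that change.

So what is open? How high is the saddle point on this path? And when somebody quotes you "the barrier" of this step, which number are you hearing? Keep in mind that every number from here on belongs to one and the same saddle point.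

Let us fix the convention: the level is ωB97M-V/def2-TZVP//B3LYP-D3(BJ)/def2-SVP in the gas phase and the energies are given in electronic energy, unless something else is named; a barrier is counted from the reactant at its lowest located minimum. For the bare electronic energy, the calculation finds a barrier in electronic energy above the reactant at its lowest located minimum at ωB97M-V/def2-TZVP//B3LYP-D3(BJ)/def2-SVP in the gas phase that comes to 35.0 kcal/mol.

Now walk through the kinds of energy. What happens once you include zero-point energy? You arrive at a barrier in electronic energy with zero-point energy above the reactant at its lowest located minimum at ωB97M-V/def2-TZVP//B3LYP-D3(BJ)/def2-SVP in the gas phase that comes to 33.1 kcal/mol. And for enthalpy? Here the computed value is a barrier in enthalpy above the reactant at its lowest located minimum at ωB97M-V/def2-TZVP//B3LYP-D3(BJ)/def2-SVP in the gas phase that comes to 33.3 kcal/mol.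

The free energy of activation is the difference in free energy between the saddle point and the reactant, the quantity that rate theory links to the speed of a step. What do you read for it in the harmonic treatment? You read a barrier in free energy (harmonic, 1 atm) above the reactant at its lowest located minimum at ωB97M-V/def2-TZVP//B3LYP-D3(BJ)/def2-SVP in the gas phase that comes to 32.8 kcal/mol. Does the treatment of low modes touch that? Take them after Grimme and you have a barrier in free energy (low modes after Grimme, 1 atm) above the reactant at its lowest located minimum at ωB97M-V/def2-TZVP//B3LYP-D3(BJ)/def2-SVP in the gas phase that comes to 32.8 kcal/mol. And the standard state? Switch it and you have a barrier in free energy (harmonic, 1 M) above the reactant at its lowest located minimum at ωB97M-V/def2-TZVP//B3LYP-D3(BJ)/def2-SVP in the gas phase that comes to 32.8 kcal/mol, with the Grimme counterpart being a barrier in free energy (low modes after Grimme, 1 M) above the reactant at its lowest located minimum at ωB97M-V/def2-TZVP//B3LYP-D3(BJ)/def2-SVP in the gas phase that comes to 32.8 kcal/mol.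

Next, keep the geometries and swap the method. What do the other levels give you? With the saddle point and the minima on both sides kept as optimised at B3LYP-D3(BJ)/def2-SVP, the barrier in electronic energy above the reactant at its lowest located minimum in the gas phase comes to 21.0 kcal/mol at B3LYP-D3(BJ)/def2-SVP, 24.4 kcal/mol at B3LYP-D3(BJ)/6-31G(d), 26.8 kcal/mol at B3LYP-D3(BJ)/def2-TZVP, 29.1 kcal/mol at M06-2X/6-311+G(d,p) and 35.0 kcal/mol at ωB97M-V/def2-TZVP. How does each one stand against the geometry's own level? Going from B3LYP-D3(BJ)/def2-SVP to B3LYP-D3(BJ)/6-31G(d)//B3LYP-D3(BJ)/def2-SVP, in electronic energy in the gas phase, raises the barrier, counted from the reactant at its lowest located minimum, by 3.4 kcal/mol. Then going from B3LYP-D3(BJ)/def2-SVP to B3LYP-D3(BJ)/def2-TZVP//B3LYP-D3(BJ)/def2-SVP, in electronic energy in the gas phase, raises the barrier, counted from the reactant at its lowest located minimum, by 5.8 kcal/mol. And with another functional and basis set, going from B3LYP-D3(BJ)/def2-SVP to M06-2X/6-311+G(d,p)//B3LYP-D3(BJ)/def2-SVP, in electronic energy in the gas phase, raises the barrier, counted from the reactant at its lowest located minimum, by 8.1 kcal/mol.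

Last, what does a surrounding continuum do to this step? Going from the gas phase to a conductor-like polarizable continuum model of toluene at B3LYP-D3(BJ)/def2-SVP, in electronic energy, raises the barrier, counted from the reactant at its lowest located minimum, by 1.3 kcal/mol. Then going from the gas phase to the SMD (solvation model based on density) continuum model of toluene at B3LYP-D3(BJ)/def2-SVP, in electronic energy, raises the barrier, counted from the reactant at its lowest located minimum, by 1.5 kcal/mol. For the other continuum pair, going from the gas phase to a conductor-like polarizable continuum model of acetonitrile at B3LYP-D3(BJ)/def2-SVP, in electronic energy, raises the barrier, counted from the reactant at its lowest located minimum, by 2.2 kcal/mol. Finally, going from the gas phase to the SMD (solvation model based on density) continuum model of acetonitrile at B3LYP-D3(BJ)/def2-SVP, in electronic energy, raises the barrier, counted from the reactant at its lowest located minimum, by 2.5 kcal/mol.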